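In `[CH2:3]=[CH:8]OC` the carbon-carbon double bond carries a methoxy group on C8, and C3 is a methylene end. In `[O:10]=[C:6]([O:2][OH:9])c1cc(F)cc(F)c1` a peroxy chain runs from the carbonyl carbon C6 through O2 to O9, and O9 bears H9; C6 also holds the carbonyl oxygen O10 and a phenyl ring with two fluorine atoms. The step as drawn is `CO[CH:8]=[CH2:3].Fc1cc(F)cc([C:6](=[O:10])[O:2][OH:9])c1>>CO[C@H:8]1[CH2:3][O:9]1.Fc1cc(F)cc([C:6]([OH:10])=[O:2])c1`. The step drawn here, read from left to right, is an epoxidation of an alkene by a peracid (the Prilezhaev reaction).

Reading the two sides against each other, O9 leaves the peroxy chain and comes to bridge C3 and C8. C3-O9 forms and C8-O9 forms, and C3, C8 and O9 make up a three-membered ring in the product. O9-O2 breaks, O9-H9 breaks and H9-O10 forms. C3-C8 drops to a single bond, C6-O10 drops to a single bond, and O2-C6 rises to a double bond.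

The saddle point of this step and the minima on both sides were optimised at B3LYP-D3(BJ)/def2-SVP; each further level is a single point on those geometries. How high is the barrier at the level of the geometry? What do the other levels give for this saddle point, and what for the reaction energy? How far does each barrier stand from the first figure? Unless something else is named, an energy here is an electronic energy at B3LYP-D3(BJ)/def2-SVP in the gas phase, and a barrier is counted from the separated molecules.

For the level of the geometry, the calculation arrives at a barrier of 7.9 kcal/mol at B3LYP-D3(BJ)/def2-SVP in the gas phase, in electronic energy, above the separated molecules. The first single point yields a barrier of 22.8 kcal/mol at M06-2X/def2-TZVP//B3LYP-D3(BJ)/def2-SVP in the gas phase, in electronic energy, above the separated molecules. A further functional enters with a barrier of 11.6 kcal/mol at PBE0-D3(BJ)/def2-SVP//B3LYP-D3(BJ)/def2-SVP in the gas phase, in electronic energy, above the separated molecules. The same functional on the second basis set brings a barrier of 12.8 kcal/mol at PBE0-D3(BJ)/def2-TZVP//B3LYP-D3(BJ)/def2-SVP in the gas phase, in electronic energy, above the separated molecules.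

Now the reaction energies. The level of the geometry has a -48.2 kcal/mol reaction energy at B3LYP-D3(BJ)/def2-SVP in the gas phase, in electronic energy, between the separate, relaxed molecules of the two sides. The first single point provides a -53.4 kcal/mol reaction energy at M06-2X/def2-TZVP//B3LYP-D3(BJ)/def2-SVP in the gas phase, in electronic energy, between the separate, relaxed molecules of the two sides. Next comes a -53.4 kcal/mol reaction energy at PBE0-D3(BJ)/def2-SVP//B3LYP-D3(BJ)/def2-SVP in the gas phase, in electronic energy, between the separate, relaxed molecules of the two sides. The third single point closes the series with a -51.0 kcal/mol reaction energy at PBE0-D3(BJ)/def2-TZVP//B3LYP-D3(BJ)/def2-SVP in the gas phase, in electronic energy, between the separate, relaxed molecules of the two sides.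

The shifts of the barrier remain, in the same order of levels. For the first single point, from B3LYP-D3(BJ)/def2-SVP to M06-2X/def2-TZVP//B3LYP-D3(BJ)/def2-SVP the barrier, counted from the separated molecules, rises by 14.9 kcal/mol; both barriers are in electronic energy in the gas phase. For the second, from B3LYP-D3(BJ)/def2-SVP to PBE0-D3(BJ)/def2-SVP//B3LYP-D3(BJ)/def2-SVP the barrier, counted from the separated molecules, rises by 3.7 kcal/mol; both barriers are in electronic energy in the gas phase. For the third, from B3LYP-D3(BJ)/def2-SVP to PBE0-D3(BJ)/def2-TZVP//B3LYP-D3(BJ)/def2-SVP the barrier, counted from the separated molecules, rises by 4.9 kcal/mol; both barriers are in electronic energy in the gas phase. Outside that comparison, ωB97M-V/def2-TZVP, which benchmarks usually find more accurate, gives this step a barrier of 19.3 kcal/mol on the same geometries.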